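`CO[c:7]1c(-n2cnc(C)c2)cc[c:8](-c2nc3n(n2)CCC[C@H]3c2ccc(F)cc2)[cH:2]1.[CH3:5]`

How high is the barrier for this step, and how long is the forming C2-C5 bond at its transition state: `CO[c:7]1c(-n2cnc(C)c2)cc[c:8](-c2nc3n(n2)CCC[C@H]3c2ccc(F)cc2)[cH:2]1.[CH3:5]>>CO[C:7]1C(n2cnc(C)c2)=CC=[C:8](c2nc3n(n2)CCC[C@H]3c2ccc(F)cc2)[C@@H:2]1[CH3:5]`?

Good question, so let us take it slowly. The forecaster thought of a trade: a new bond at C2 set against the stabilisation that the aromatic ring gives up. The change drawn is an attack of a small carbon radical at a ring carbon of a six-membered aromatic ring.

Now read the drawing with me. C5 of the methyl radical bonds to C2, a ring carbon that carries a hydrogen. C2 stands between C7, which bears the methoxy group, and C8, which bears the triazole ring. In the product C2 is a saturated ring carbon, C7-C2 and C2-C8 are drawn as single bonds, and the unpaired electron is drawn on C7.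

With only these structures in hand, what would one reason? The forecaster expected the new radical to be shared over C7, C8 and the ring carbon para to C2. It reasoned that the triazole ring on C8 should delocalise the radical and lower the barrier noticeably. It expected the methoxy oxygen on C7 to add a small stabilisation. The forecaster thought the imidazolyl group would sit on a carbon with little spin, and its electron-withdrawing character might help slightly. The forecaster judged that the substituted neighbours of C2 should cost only a small penalty, since the forming bond would be long. Overall it expected a barrier slightly below that of an unsubstituted ring. The forecaster reasoned that the transition state should be early, so that C2-C5 should be long there.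

Now we can turn to the calculation. For the energies, barriers count from the separated molecules, in gas-phase electronic energy. The structures and energies were computed with a neural network potential, OrbMol v2.

For the step as a whole there is a reaction energy that comes to -19.1 kcal/mol between the isolated, relaxed molecules of both sides. The question you asked has its answer here: the step has a 6.5 kcal/mol barrier. The blind forecast of 7.5 kcal/mol for the barrier turned out 1.0 kcal/mol too high. The path was followed from one initial conformer.

Next, the geometry, beginning with the two ring bonds at C2. The calculation begins with C7-C2 at 1.39 Å at the reactant end and C2-C8 at 1.39 Å at the reactant end of the path. Next stand C7-C2 at 1.41 Å at the saddle point and C2-C8 at 1.42 Å at the saddle. The set closes with C7-C2 at 1.50 Å at the path's end and C2-C8 at 1.50 Å at the path's end.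

That leaves your second question. The new bond appears with C2-C5 measuring 1.55 Å at the product end of the path and C2-C5 at 2.20 Å at the saddle. On this distance, the guess of 2.30 Å for C2-C5 lay 0.10 Å too long. The potential was built to copy ωB97M-V in def2-TZVPD. A shift fitted to DFT on steps of this kind raised the energy of the separated reactants by four tenths of a kcal/mol.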